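Let us start with what is drawn. One partner is the furan `N#C[c:4]1[cH:8][cH:3]o[cH:7]1`, a five-membered ring whose oxygen sits between C3 and C7. C4 carries the cyano group and is joined to C7 on one side and to C8 on the other. The second partner is the aldehyde `c1csc([CH:6]=[O:5])c1`, where C6 bears a thiophene ring and is doubly bonded to O5. In the product `N#C[C:4]1=[CH:8][C@@H:3]2O[C@H:7]1[C@H:6](c1cccs1)[O:5]2` the two are joined at both ends. C7-C6 forms and C3-O5 forms, and C4-C8 rises to a double bond. C7-C4 drops to a single bond, C8-C3 drops to a single bond, and C6-O5 drops to a single bond. At the transition state the reacting atoms make a ring of six atoms, and the approach is endo.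

What would one say before any number? The forecaster reasoned that the furan gives up its cyclic stabilisation on the way to the bridged adduct. It thought that a plain aldehyde, with a strong carbon-oxygen double bond, would be a sluggish partner. The forecaster argued that the cyano group on C4 should make the furan less willing to attack C6, and that the conjugation of the thiophene ring with the aldehyde would be lost. From all this it expected a demanding climb. For the reaction energy the forecaster judged that gains and costs would almost cancel, and it expected the adduct to end up slightly below the starting molecules.

Now we need a convention: what follows is electronic energy at ωB97M-V/def2-TZVP on geometries from B3LYP-D3(BJ)/def2-SVP in the gas phase wherever nothing else is named, with each barrier counted from the separated molecules. For this saddle point we write down a 28.2 kcal/mol barrier in electronic energy above the separated molecules at ωB97M-V/def2-TZVP//B3LYP-D3(BJ)/def2-SVP in the gas phase. On the height, the blind forecast of 32.0 kcal/mol for the barrier in electronic energy above the separated molecules at ωB97M-V/def2-TZVP//B3LYP-D3(BJ)/def2-SVP in the gas phase came out 3.8 kcal/mol too high. The adduct itself comes with a reaction energy of 5.6 kcal/mol in electronic energy between the separate, relaxed molecules of the two sides at ωB97M-V/def2-TZVP//B3LYP-D3(BJ)/def2-SVP in the gas phase. The blind forecast of -3.0 kcal/mol for the reaction energy in electronic energy between the separate, relaxed molecules of the two sides at ωB97M-V/def2-TZVP//B3LYP-D3(BJ)/def2-SVP in the gas phase came out 8.6 kcal/mol too low.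

Next we walk through the kinds of energy. With zero-point energy we have a 29.4 kcal/mol barrier in electronic energy with zero-point energy above the separated molecules at ωB97M-V/def2-TZVP//B3LYP-D3(BJ)/def2-SVP in the gas phase. The enthalpy version is a 28.8 kcal/mol barrier in enthalpy above the separated molecules at ωB97M-V/def2-TZVP//B3LYP-D3(BJ)/def2-SVP in the gas phase. The harmonic free energy is a 42.7 kcal/mol barrier in free energy (harmonic, 1 atm) above the separated molecules at ωB97M-V/def2-TZVP//B3LYP-D3(BJ)/def2-SVP in the gas phase. Treating the low modes differently gives a 43.6 kcal/mol barrier in free energy (low modes after Grimme, 1 atm) above the separated molecules at ωB97M-V/def2-TZVP//B3LYP-D3(BJ)/def2-SVP in the gas phase. The standard state of a free energy for dissolved species is a fixed molar concentration of every species, where the gas convention fixes a pressure. With that state the calculation has a 41.7 kcal/mol barrier in free energy (low modes after Grimme, 1 M) above the separated molecules at ωB97M-V/def2-TZVP//B3LYP-D3(BJ)/def2-SVP in the gas phase.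

Then the levels: keeping the structures of the saddle point and of the minima on both sides as B3LYP-D3(BJ)/def2-SVP gave them, the barrier in electronic energy above the separated molecules in the gas phase is 27.0 kcal/mol at B3LYP-D3(BJ)/def2-SVP, 30.9 kcal/mol at B3LYP-D3(BJ)/def2-TZVP, 27.5 kcal/mol at M06-2X/6-311+G(d,p), 28.0 kcal/mol at ωB97X-D/def2-SVP and 28.2 kcal/mol at ωB97M-V/def2-TZVP. Against the geometry's own level, set against B3LYP-D3(BJ)/def2-SVP, B3LYP-D3(BJ)/def2-TZVP//B3LYP-D3(BJ)/def2-SVP raises the barrier, counted from the separated molecules, by 4.0 kcal/mol, both in electronic energy in the gas phase. Finally the media. For acetonitrile, going from the gas phase to the SMD (solvation model based on density) continuum model of acetonitrile at B3LYP-D3(BJ)/def2-SVP, in electronic energy, moves the barrier, counted from the separated molecules, by 0.5 kcal/mol, which counts as about the same. For toluene, going from the gas phase to the SMD (solvation model based on density) continuum model of toluene at B3LYP-D3(BJ)/def2-SVP, in electronic energy, moves the barrier, counted from the separated molecules, by 0.8 kcal/mol, which counts as about the same.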